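Let us put the reaction on the whiteboard as drawn: `COC(=O)[C@@H:7]([CH3:8])[O:4][C:5](SC)=[S:6]>>COC(=O)[CH:7]=[CH2:8].CS[C:5](=[O:4])[SH:6]`. Of the bonds that form or break here, is it the bond between the ester-bearing carbon and the xanthate oxygen that has come furthest at the transition state?

What we have is a methyl ester of a propanoate whose alpha carbon carries an oxygen-linked xanthate group with a methylthio arm. H8-S6 forms, H8-C8 breaks and C7-O4 breaks, which leaves methyl acrylate `COC(=O)[CH:7]=[CH2:8]` and a dithiocarbonic acid methyl ester `CS[C:5](=[O:4])[SH:6]`. The reacting atoms make a ring of six atoms at the transition state. In the calculation, the product end of the path is one complex in which the product molecules lie side by side.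

Bond by bond, the Wiberg order (IAO basis, at B3LYP-D3(BJ)/def2-SVP) at the reactant end of the path, then at the transition state, then at the product end: H8-S6 0.01, 0.28, 0.91; H8-C8 0.95, 0.63, 0.00; C7-O4 0.89, 0.33, 0.00; C8-C7 1.01, 1.30, 1.92; O4-C5 1.13, 1.48, 1.76; C5-S6 1.61, 1.32, 1.08.

We look at C7-O4, the link between the alpha carbon of the ester and the xanthate oxygen, and at H8-S6, where a methyl hydrogen meets the thiocarbonyl sulfur: of the bonds that form or break, C7-O4, which breaks, has come furthest at the transition state, 63% of its change in bond order, and H8-S6, which forms, least, 30%. Over the bonds that form or break (H8-S6, H8-C8 and C7-O4), and not over those that only change their order, the synchronicity at the transition state comes to 0.75; at 1 all of them would have gone through the same share of their change in bond order.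

The IAO charges on the named atoms, at B3LYP-D3(BJ)/def2-SVP, in e, again at the reactant end of the path, the transition state and the product end: H8 0.15, 0.17, 0.13; C8 -0.40, -0.40, -0.23; C7 0.05, 0.03, -0.18; O4 -0.30, -0.41, -0.43; C5 0.01, 0.08, 0.13; S6 -0.18, -0.16, -0.02.

O4 is the oxygen that sits between the alpha carbon and the thiocarbonyl carbon of the xanthate, and among the named atoms O4 has become more negative by 0.11 e on the way to the transition state, more than any other. Most of the shift in charge on the named atoms comes after the transition state. Reactant end of the path, transition state, product end: in that order, the sum of the Wiberg orders of the changing bonds that end at one atom: O4 (C7-O4 and O4-C5): 2.02, 1.81, 1.76, the transition state's neither the lowest nor the highest of the three by as much as 0.10.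

For this transfer of H8 from the methyl group to the thiocarbonyl sulfur, the calculation finds a barrier of 45.6 kcal/mol in electronic energy above the reactant at its lowest located minimum at ωB97M-V/def2-TZVP//B3LYP-D3(BJ)/def2-SVP in the gas phase.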